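At the reactant end of the path two molecules lie on the page: `CC(=O)[C:8]#[N+:7][O-:2]` and `C[C:9]#[C:4]C(F)F`. Written as one line, the reaction is `CC(=O)[C:8]#[N+:7][O-:2].C[C:9]#[C:4]C(F)F>>CC(=O)[c:8]1[n:7][o:2][c:9](C)[c:4]1C(F)F`. As drawn, from left to right, this step is a 1,3-dipolar cycloaddition of a nitrile oxide to an alkyne.

The left-hand molecule carries an acetyl group on C8. C8 is joined by a triple bond to N7, and N7 is bonded to O2; N7 bears the formal plus charge and O2 the formal minus charge. The right-hand molecule has its triple bond between C9 and C4, with a methyl group on C9 and a difluoromethyl group on C4.

Reading across the arrow, each group stays where it was: the acetyl group on C8, the methyl group on C9, the difluoromethyl group on C4. The drawn product is a ring of five atoms, running C8, N7, O2, C9, C4 and back to C8. Two bonds form to close it, C8-C4 and O2-C9. Three things are open for me: the height of the climb, the place of the transition state on the way, and the order in which C8-C4 and O2-C9 change.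

As a ground rule, barriers are counted from the complex of the two partners; unless something else is named they are given in electronic energy, in the gas phase, at B3LYP-D3(BJ)/def2-SVP. Bond orders are Wiberg bond orders in the IAO basis.

The atoms to watch are C8 and C4, and O2 and C9, the two pairs that have to join. At 2% of the stretch of the path in which the bonds change the electronic energy at B3LYP-D3(BJ)/def2-SVP in the gas phase is 12.5 kcal/mol above the complex of the two partners, with C8-C4 at 2.51 Å (bond order 0.08), O2-C9 at 2.63 Å (0.06).

Where on the way does the transition state lie, with C8-C4 and O2-C9 as the bonds to track? The transition state lies at 21% of the stretch of the path in which the bonds change. For joining C8 to C4 and O2 to C9, the calculation finds a 15.9 kcal/mol barrier in electronic energy above the complex of the two partners at B3LYP-D3(BJ)/def2-SVP in the gas phase. Beside it stands a 17.6 kcal/mol barrier in electronic energy above the complex of the two partners at ωB97M-V/def2-TZVP//B3LYP-D3(BJ)/def2-SVP in the gas phase.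

Is that transition state early or late, with C8-C4 and O2-C9 as the measure? Judged by how far the bond changes have come at the transition state, 17% on average (under 40% early, over 60% late), the transition state is early; the per cent of the stretch says where it lies on the way, which is another measure.

Do C8-C4 and O2-C9 change together, or one after the other? Along the path C8-C4 changes before O2-C9. Placed on the stretch, C8-C4 reaches half of its change at 43% of the stretch of the path in which the bonds change, and O2-C9 reaches half of its change at 59% of that stretch. Along the path the bonds change in one stage.

Now I return to the same pairs, C8 with C4 and O2 with C9. At 76% of the stretch of the path in which the bonds change the electronic energy at B3LYP-D3(BJ)/def2-SVP in the gas phase is 30.9 kcal/mol below the complex of the two partners, with C8-C4 at 1.57 Å (bond order 1.02), O2-C9 at 1.81 Å (0.77). Mind you, the point at 76% of that stretch is not the path's end: its energy stands 47.3 kcal/mol above the minimum at the product end of the path. For the step as drawn, the calculation gives a reaction energy in electronic energy between the minima at the two ends of the path at B3LYP-D3(BJ)/def2-SVP in the gas phase that comes to -78.2 kcal/mol.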